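How much does the barrier of this amide's step depend on the kind of calculation, and what do I allow for on a next step of its kind?

Let us begin with the groups at the reacting atoms, as drawn in `CC[NH:6][C:7](=O)[CH3:5]>>CC[N:6]=[C:7]=O.[CH4:5]`. The one molecule on the left is an amide, `CC[NH:6][C:7]([CH3:5])=O`. Its nitrogen, N6, carries an ethyl group and the hydrogen H6, and it is joined by a single bond to C7. C7 is the carbonyl carbon: it has a double bond to an oxygen that bears no label, and a single bond to the methyl carbon C5. C5 carries three hydrogens of its own. These four atoms, N6, H6, C7 and C5, are the reacting atoms of this step.

The steps of its class are taken from two public data sets and computed anew: those in which the same pattern of bonds between the same elements forms, breaks and changes in order.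

Two bonds of the amide break in this step: N6-H6 and C7-C5. One bond forms, C5-H6, so the hydrogen that stood on the nitrogen ends up on the methyl carbon. N6-C7 rises to a double bond. At the saddle point the reacting atoms form a ring of four atoms, in the sequence N6, H6, C5, C7. Two molecules come out of the one. The first is ethyl isocyanate, `CC[N:6]=[C:7]=O`: N6 bears the ethyl group and a double bond to C7, and C7 now holds two double bonds, one to N6 and one to the oxygen. The second is methane, `[CH4:5]`, with H6 as the fourth hydrogen on C5.

Barriers from the minimum at the reactant end of the path, in electronic energy, in the gas phase, on geometries optimised at B3LYP-D3(BJ)/def2-SVP. From M06-2X/def2-TZVP to ωB97M-V/def2-TZVP this step's barrier goes from 85.0 kcal/mol to 85.1 kcal/mol: by +0.1 kcal/mol. For that change the class's median is -0.5 kcal/mol over 175 steps computed alike; eight of ten lie between -2.0 kcal/mol and +0.7 kcal/mol; this step lies inside that span. A small median move, -0.5 kcal/mol: what counts on a next step of this class computed alike is the allowance, 1.5 kcal/mol around the barrier at M06-2X/def2-TZVP with the median added: it held in eight of ten or more of these steps. On this step itself 85.0 kcal/mol with the median added gives 84.5 kcal/mol, 0.6 kcal/mol from the 85.1 kcal/mol at ωB97M-V/def2-TZVP: within that allowance; without the median added the miss is 0.1 kcal/mol; this step is one of the 175 steps counted.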